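How high is the barrier for this step, `c12ccc(Cl)cc1nc([nH]2)[C@@]([NH2+:6]CCC)([O-:5])OC.[O:2]=[c:4]1[nH:10]cccc1>>c1(Cl)cc2nc([nH]c2cc1)[C@](OC)([OH:5])[NH:6]CCC.c1cc[n:10][c:4](c1)[OH:2]`, and where do H6 and H10 sit at the transition state?

The forecaster thought that the pyridone could bridge the substrate as a relay held at two points. It reasoned that separated charges on atoms bonded to the same carbon would be very costly in the gas phase. The forecaster concluded that neutralising them should release a lot of energy and that the transition state should be early. It expected H10 to move first and nearly completely, since O5 should be far more basic than the pyridone nitrogen is acidic. That should leave a transient pyridonate-like unit facing the ammonium group. The forecaster judged that the benzimidazole and the methoxy group would temper O5 only slightly. The remaining barrier should then be mainly the motion of H6 between N6 and O2, with a little reorganisation on top. The forecaster reasoned that short contacts between the partners would keep that barrier down, and that zero-point loss in the stretches of the moving protons would lower it further. For the transition state it expected H6 to be noticeably stretched from N6 but to sit closer to N6 than to O2.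

The step is a proton relay through 2-pyridone which converts a zwitterionic tetrahedral adduct into the neutral one.

Look at the drawing once more before any energy comes in. The substrate bears a formal positive charge on N6 and a formal negative charge on O5, and the pyridone bears H10 on N10. In the products O5 carries the former H10 and O2 carries the former H6. Two bonds form, O5-H10 and H6-O2, and two break, N6-H6 and N10-H10. O2-C4 falls to a single bond.

The structures and energies were produced by the neural network potential OrbMol v2. Throughout, gas-phase free energy (298 K and 1 atm, Grimme's treatment of low modes) is meant, counted from the minimum at the start of the path; at the reactant end the molecules form a single complex.

The step as a whole comes with a reaction energy of -2.8 kcal/mol between the minima at either end, with the products still together as one complex. Now to your first question, the height of the climb. The computation finds a 1.3 kcal/mol barrier. The blind guess of 3.0 kcal/mol for the barrier lies 1.7 kcal/mol over the calculated value. The barrier is counted from one arrangement and conformer of the partners, and a lower one may exist.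

The proton H10 comes up now. Side by side, the pictures have N10-H10 of length 1.05 Å at the path's reactant end and N10-H10 measuring 1.34 Å in the transition structure. On O5 the same proton appears in O5-H10 measuring 1.15 Å in the transition structure and O5-H10 measuring 0.99 Å at the product end of the path.

Lengths alone give only part of the answer, so let us add a second measure. GFN2-xTB gave the Wiberg bond orders. For the proton H10 the computed structure shows N10-H10 with a bond order of 0.36 at the transition state and O5-H10 with a bond order of 0.51. For H6 it has N6-H6 with a bond order of 0.68 and H6-O2 with a bond order of 0.20. On the pyridone, the same structure has O2-C4 with a bond order of 1.38.

Take the proton H6 next, the one your question ends on. The two pictures show an N6-H6 distance of 1.04 Å at the reactant end and N6-H6 measuring 1.11 Å at the saddle point. The guess of 1.19 Å for N6-H6 is 0.08 Å longer than the calculated value. Set beside the other departing proton, N10-H10 at the saddle, 1.34 Å, is longer than N6-H6, 1.11 Å.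

That leaves the bond that O2 makes to H6. The computed structures have H6-O2 measuring 1.00 Å in the path's last minimum and H6-O2 measuring 1.47 Å at the transition state. The forecast of 1.36 Å for H6-O2 is 0.11 Å shorter than the calculated value. The potential imitates ωB97M-V with def2-TZVPD. One shift fitted to DFT on steps of this kind lowered the energy of the saddle point by three tenths of a kcal/mol.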